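The bonds to be made and broken are those of `C/[N:7]=[C:4](\O)C[O:8][CH:1]=O>>C[N:7]([CH:1]=O)[C@@:4]1(O)C[O:8]1`. C1-N7 forms, C4-O8 forms, C1-O8 breaks and C4-N7 drops to a single bond. A carbon-nitrogen bond forms, a carbon-oxygen bond forms, a carbon-oxygen bond breaks and a carbon-nitrogen double bond becomes a single bond: this pattern the step shares with the other members of its class, steps that start from one molecule, all from a public data set, all recomputed alike. For the class it counts which bonds change and which of them share an atom, nothing else in the molecule; no member has more than 9 non-hydrogen atoms. The reactant is one open chain. C4 carries a hydroxyl group and is double-bonded to N7, and N7 bears a methyl group. The third neighbour of C4 is a methylene carbon, which is bonded in turn to O8. O8 is the ester oxygen of a formate group, whose carbon C1 carries one hydrogen and a doubly bonded oxygen. C4 and O8 have the methylene carbon between them, and N7 and C1 stand at the two ends of a chain of five atoms. At the saddle point the reacting atoms C1, N7, C4 and O8 form a ring of four atoms. In the product the formyl group stands on N7, which is now an amide nitrogen bearing the methyl group as well. O8 closes a three-membered ring, an epoxide, with C4 and the methylene carbon. C4 now has four different neighbours, the hydroxyl oxygen, N7, O8 and the methylene carbon, and is a stereocentre. Counted from the minimum at the reactant end of the path: electronic energies, gas phase, geometries from B3LYP-D3(BJ)/def2-SVP throughout. From B3LYP/def2-SVP to B3LYP-D3(BJ)/def2-SVP this step's barrier goes from 54.0 kcal/mol to 52.4 kcal/mol: by -1.6 kcal/mol. For that change the class's median is -0.4 kcal/mol over 74 steps computed alike; eight of ten lie between -1.6 kcal/mol and +0.2 kcal/mol; this step lies at the lower edge of that span. The class's median move is small, -0.4 kcal/mol, so it is the allowance that counts; the barrier at B3LYP-D3(BJ)/def2-SVP of a next step computed alike is estimated by its barrier at B3LYP/def2-SVP with the class's median added, give or take 1.2 kcal/mol: the sum lay that near in eight of ten or more of the steps counted. If nothing is added, this step's barrier at B3LYP/def2-SVP is 1.6 kcal/mol off the one at B3LYP-D3(BJ)/def2-SVP; the sum with the median, 53.6 kcal/mol, is 1.2 kcal/mol off, within the allowance. This step is itself among the 74 steps counted.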